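Note to self on `NC(=O)[C:7](C[O:1][CH3:2])=[O:6]>>NC(=O)[C:7]1([O:6][CH3:2])C[O:1]1`, forecast against calculation. The forecaster thought of an intramolecular methyl transfer tied to a ring closure as soon as it saw the structures.

What the drawings show. In the reactant `[CH3:2][O:1]C[C:7](=[O:6])C(N)=O` the methyl carbon C2 is bonded to the ether oxygen O1, and C7 is a ketone carbon with a double bond to O6. In the product `[CH3:2][O:6][C:7]1(C(N)=O)C[O:1]1` the methyl group stands on O6, and O1 sits in a three-membered ring with C7 and the methylene carbon. C2-O1 breaks. C2-O6 forms. C7-O1 forms. C7-O6 drops to a single bond. The reacting atoms C7, O1, C2 and O6 form a ring of four atoms at the transition state. The amide group on C7 is drawn the same on both sides.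

The reasoning behind the guesses, kept short. The forecaster pictured the methyl carbon sitting between the two oxygens with both of its bonds long and partial. It reasoned that this would be a bent, front-side substitution at carbon. The forecaster argued that the methyl group could not take up the linear arrangement that it would want. It reasoned that the two oxygens would be pushed close to each other. The forecaster thought that the carbonyl double bond would have to be given up while a three-membered ring is put together. The barrier was expected to stand above that of ordinary polar rearrangements. The forecaster judged that the product would cost energy, so it expected a late transition state. In such a transition state the new methyl-oxygen bond should be the shorter of the two bonds at the methyl carbon.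

Now the geometry. The saddle point shows C7-O1 at 1.56 Å and C2-O6 at 2.15 Å and C2-O1 at 2.10 Å at the transition state. On the two bonds at the methyl carbon: C2-O1 at the transition state, 2.10 Å, is shorter than C2-O6, 2.15 Å.

A convention for the next numbers: by bond order is meant the Wiberg bond order in the IAO basis, by charge the IAO charge, at B3LYP-D3(BJ)/def2-SVP on the data set's geometries. The ring-closing bond has a C7-O1 bond order of 0.68 at the transition state, and the carbonyl bond has a C7-O6 bond order of 1.26. The methyl carbon shows a C2-O6 bond order of 0.40 and a C2-O1 bond order of 0.40. On how far each bond has come: C7-O1 has made 69% of its change in bond order, C2-O6 has made 42% of its change in bond order, and C2-O1 has made 60% of its change in bond order. Over all three: the three forming and breaking bonds have made 57% of their change in bond order on average. The charges on the two oxygens are a charge of -0.55 e on O6 and a charge of -0.38 e on O1.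

Then the energies, with the convention written down once: unless something else is named, an energy here is an electronic energy at B3LYP-D3/TZVP in the gas phase, and a barrier is counted from the reactant as the data set optimised it on its own. The RGD1 data set reports no path followed from this saddle point at a DFT level; it assigned the saddle point to this reaction with a trained classifier; the energies, at B3LYP-D3/TZVP, are the set's own, and the bond orders and charges are ours, at B3LYP-D3(BJ)/def2-SVP on the set's geometries. The calculation gives an 85.3 kcal/mol barrier in electronic energy at B3LYP-D3/TZVP in the gas phase (above the reactant as the data set optimised it on its own). For the two sides it gives a 20.3 kcal/mol reaction energy in electronic energy at B3LYP-D3/TZVP in the gas phase (between the molecules of the two sides, each as the data set optimised it on its own). For the way back it gives a reverse barrier in electronic energy at B3LYP-D3/TZVP in the gas phase (above the product as the data set optimised it on its own) that comes to 65.0 kcal/mol.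

Verdicts, item by item. On the barrier: the blind forecast of 58.0 kcal/mol for the barrier in electronic energy at B3LYP-D3/TZVP in the gas phase (above the reactant as the data set optimised it on its own) lies 27.3 kcal/mol under the calculated value. On the position of the transition state: the blind forecast that the transition state would be late does not hold: the transition state is central. On the forming bond at the methyl carbon: the blind forecast of 1.95 Å for C2-O6 at the transition state is 0.20 Å shorter than the calculated value. On the breaking bond: the forecast of 2.05 Å for C2-O1 is 0.05 Å shorter than the calculated value and counts as a hit.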